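Question: for the rearrangement `[H]/N=C(/N)[N@@H+:1]([O-:5])[C:3](N)=O>>[H]/N=C(/N)[NH:1][O:5][C:3](N)=O`, how high is the barrier, and by how much does the number move when the level of theory is changed?

Two bonds carry the step. C3-O5 forms, and N1-C3 breaks. In the reactant `[H]/N=C(/N)[N@@H+:1]([O-:5])[C:3](N)=O`, N1 is a positively charged nitrogen that holds four partners: a hydrogen, the amidine carbon, the negatively charged oxygen O5, and the carbonyl carbon C3 of the carbamoyl group. O5 and C3 are thus both attached to N1 and are neighbours across it. The carbamoyl group moves from N1 to O5 while the bond between N1 and O5 stays in place. In the product `[H]/N=C(/N)[NH:1][O:5][C:3](N)=O`, O5 stands between N1 and C3, and both formal charges are gone. At the saddle point the reacting atoms N1, C3 and O5 form a ring of three atoms.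

The structures leave open what the migration costs and what it returns. An energy needs a convention. For everything below, the level is B3LYP-D3(BJ)/def2-SVP in the gas phase and the energies are given in electronic energy, unless something else is named; a barrier is counted from the minimum at the reactant end of the path. The saddle point and the minima on both sides were optimised at that level, and every other level is a single point on those geometries.

How high is the climb at the geometry's own level? The calculation finds a 23.0 kcal/mol barrier in electronic energy above the minimum at the reactant end of the path at B3LYP-D3(BJ)/def2-SVP in the gas phase. What lies at the other end of the path? The product minimum comes with a reaction energy of -22.6 kcal/mol in electronic energy between the minima at the two ends of the path at B3LYP-D3(BJ)/def2-SVP in the gas phase.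

What does the dispersion term contribute? With the term left out, the same geometries give a 22.3 kcal/mol barrier in electronic energy above the minimum at the reactant end of the path at B3LYP/def2-SVP//B3LYP-D3(BJ)/def2-SVP in the gas phase. Stated as a shift, at B3LYP-D3(BJ)/def2-SVP, in electronic energy, the D3(BJ) dispersion term moves the barrier, counted from the minimum at the reactant end of the path, by 0.7 kcal/mol, which counts as about the same. The accompanying value for the whole step is a reaction energy of -24.2 kcal/mol in electronic energy between the minima at the two ends of the path at B3LYP/def2-SVP//B3LYP-D3(BJ)/def2-SVP in the gas phase.

What happens on going to the next level? The single points yield a 21.6 kcal/mol barrier in electronic energy above the minimum at the reactant end of the path at M06-2X/def2-TZVP//B3LYP-D3(BJ)/def2-SVP in the gas phase. Against the geometry's own level, in electronic energy in the gas phase, the change from B3LYP-D3(BJ)/def2-SVP to M06-2X/def2-TZVP//B3LYP-D3(BJ)/def2-SVP lowers the barrier, counted from the minimum at the reactant end of the path, by 1.4 kcal/mol. For the two minima, this level returns a reaction energy of -24.3 kcal/mol in electronic energy between the minima at the two ends of the path at M06-2X/def2-TZVP//B3LYP-D3(BJ)/def2-SVP in the gas phase.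

And the remaining level? Here the computed result is a 21.4 kcal/mol barrier in electronic energy above the minimum at the reactant end of the path at ωB97M-V/def2-TZVP//B3LYP-D3(BJ)/def2-SVP in the gas phase. The step as a whole has a reaction energy of -24.0 kcal/mol in electronic energy between the minima at the two ends of the path at ωB97M-V/def2-TZVP//B3LYP-D3(BJ)/def2-SVP in the gas phase. As for the shift, in electronic energy in the gas phase, the change from B3LYP-D3(BJ)/def2-SVP to ωB97M-V/def2-TZVP//B3LYP-D3(BJ)/def2-SVP lowers the barrier, counted from the minimum at the reactant end of the path, by 1.6 kcal/mol.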